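The step `C[N+:5](=[CH2:10])[CH-:8]/[C:4](C)=[C:7](/C1OCCO1)[CH3:2]>>C[N:5]([CH3:10])/[CH:8]=[C:4](/C)[C:7](C1OCCO1)=[CH2:2]` has one bond to make, H2-C10, and one to break, H2-C2. As drawn, from left to right, this step is a [1,6] shift of hydrogen from a methyl group, cis to the dipole on the far carbon of the vinyl group, to the methylene end of a vinyl azomethine ylide, giving an N-methyl-1-aminodiene. The reactant, `[CH2:10]=[N+:5](C)[CH-:8]/[C:4](C)=[C:7](\[CH3:2])C1OCCO1`, carries a formal positive charge on N5 and a formal negative charge on C8, and its net charge is zero. The product, `[CH2:2]=[C:7](/[C:4](C)=[CH:8]\[N:5](C)[CH3:10])C1OCCO1`, carries no formal charges. In the reactant, H2 is one of the three hydrogens on the methyl carbon C2, and C10 is a methylene carbon with two hydrogens. In the product, H2 is the third hydrogen on C10, now a methyl carbon, and C2 is a terminal methylene carbon. N5-C10 drops to a single bond, which leaves N5 as a neutral amine nitrogen. C7-C4 drops to a single bond. C2-C7 rises to a double bond. C4-C8 rises to a double bond, and C8, with its one hydrogen, is a neutral alkene carbon. The chain C2, C7, C4, C8 is the diene of the product, with N5 on its end carbon C8. As drawn, N5 and C7 stand cis across C4-C8. N5 also bears a methyl group, which makes a dimethylamino group in the product. C4 bears a methyl group, and C7 bears a cyclic acetal substituent. That ring has five members, two of them oxygen atoms, and it is attached through the carbon between the oxygens. The class is one in which one molecule becomes another; each reaction energy is the difference between the reactant and the product, each at its lowest located minimum: what the product side has, less what the reactant side has; the level is B3LYP-D3(BJ)/def2-SVP in the gas phase, for geometries and harmonic frequencies too; the free energies refer to 298.15 K and to ideal gases at 1 atm each; by the entropy term is meant minus the temperature times the step's change of entropy: plus where entropy falls, minus where it rises. In electronic energy the reaction energy is -22.5 kcal/mol, in free energy -21.0 kcal/mol: this step's correction comes to +1.5 kcal/mol. +0.6 kcal/mol is the entropy term by itself: with the count of molecules unchanged, translation carries over and rotation nearly so; the remaining +0.9 kcal/mol of the correction comes from zero-point energy and thermal enthalpy. Taking every class together, over 17,607 computed steps in which one molecule becomes another, none larger than 26 non-hydrogen atoms, the corrections centre on a median of +0.1 kcal/mol, with four in five between -1.6 kcal/mol and +3.1 kcal/mol; without a class to go by, the rule by the count of molecules gives the estimate: the electronic reaction energy itself, with a margin of 3.0 kcal/mol. For the 127 steps counted in this class alone the correction has a median of +1.4 kcal/mol and spans +0.3 kcal/mol to +2.5 kcal/mol in four cases of five; the step told here stands inside that range. The reaction energy in free energy of a further step of this class is estimated as its electronic reaction energy plus 1.4 kcal/mol, the margin being 1.1 kcal/mol, that range's farthest reach from its median, which covers at least four in five of the counted steps; it is the correction's spread that the margin measures: how accurate the reaction energy is at this level is another matter; the class's margin, 1.1 kcal/mol, is more than half of its median correction's 1.4 kcal/mol: the class's rule tells the sign of the correction rather than its size. This step by the count of molecules: -22.5 kcal/mol unchanged, against -21.0 kcal/mol from the calculation, a gap of 1.5 kcal/mol, inside the count's margin of 3.0 kcal/mol. With the class's median instead, -22.5 kcal/mol plus 1.4 kcal/mol makes -21.1 kcal/mol, 0.1 kcal/mol away from the computed -21.0 kcal/mol, inside the class's margin of 1.1 kcal/mol; the nearer estimate is the class's.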